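`C[C:7](F)=[C:6]=O.FC(F)[CH:9]=[O:5]>>C[C@:7]1(F)[C:6](=O)[O:5][C@H:9]1C(F)F`

`C[C:7](F)=[C:6]=O.CCC[CH:9]=[O:5]>>CCC[C@H:9]1[C@@:7](C)(F)[C:6](=O)[O:5]1`

The pair shown is made of two reactions of a single class: from left to right as drawn, a [2+2] cycloaddition of a ketene with a carbonyl compound to a beta-lactone each time.

Both reactions start from the same ketene: C7 carries a methyl group and a fluorine and is double-bonded to C6, which is double-bonded to its own oxygen. The partner on the left-hand side is an aldehyde, with C9 double-bonded to O5 and carrying one hydrogen. In the difluoromethyl member that aldehyde is `[O:5]=[CH:9]C(F)F`, and in the propyl member it is `CCC[CH:9]=[O:5]`. The right-hand side of each member is a single molecule, a beta-lactone, whose ring has four atoms. That side has two bonds that the left-hand side does not have: C7-C9 and C6-O5. The ring runs from C7 to C6, on to O5, then to C9 and back to C7. What is gone are two double bonds: C7-C6 drops to a single bond, and C9-O5 drops to a single bond. The one group that is changed stands on C9: a difluoromethyl group in the difluoromethyl member, a propyl group in the propyl member. On both sides of each reaction it is attached directly to C9, an atom whose bonds change, and on the right-hand side C9 is the ring carbon between O5 and C7.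

The same structures, those optimised at B3LYP-D3(BJ)/def2-SVP, are used at both levels; two reaction energies within 1.0 kcal/mol of each other are too close to call; otherwise the more negative one is named as the lower; one definition serves both members: right-hand side less left-hand side, taken between the separate, relaxed molecules of the two sides; gas phase and electronic energy are common to the four reaction energies.

At M06-2X/def2-TZVP the reaction energy of the difluoromethyl member is -48.7 kcal/mol and that of the propyl member -45.5 kcal/mol; the difference comes to 3.2 kcal/mol, and the lower value belongs to the difluoromethyl member.

The difluoromethyl member's reaction energy at ωB97M-V/def2-TZVP amounts to -50.1 kcal/mol, the propyl member's to -47.2 kcal/mol: the difluoromethyl member is lower in reaction energy by 2.9 kcal/mol.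

Subtracting the difluoromethyl member's reaction energy from the propyl member's gives the energy of a formal exchange: the propyl member's reaction forwards, the difluoromethyl member's backwards.

The difluoromethyl member's reaction energy shifts by -1.4 kcal/mol between M06-2X/def2-TZVP and ωB97M-V/def2-TZVP; the propyl member's shifts by -1.7 kcal/mol; the difference between the two changes by 0.3 kcal/mol, from +3.2 kcal/mol to +2.9 kcal/mol.

For 461 pairs from 357 reactions of the class, by size, reaction energies shift by 1.6 kcal/mol in the median and differences change by 0.3 kcal/mol; eight in ten differences change by no more than 0.5 kcal/mol; of 388 pairs with a lower member at M06-2X/def2-TZVP, that member is still the lower at ωB97M-V/def2-TZVP in 384, the other one in none, and the call is too close in 4; this pair was itself counted.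

On a further pair from this class, estimate the difference at ωB97M-V/def2-TZVP by the one at M06-2X/def2-TZVP; eight times out of ten the two lie within 0.5 kcal/mol; the ranking is kept in 384 of 388 ranked pairs; the 0.3 kcal/mol of a difference compares with 1.6 kcal/mol for a reaction energy on its own: at least double; the 0.5 kcal/mol reflects how the differences scatter, not how accurate either level is.

Carried over unchanged, this pair's difference would be off by 0.3 kcal/mol, within the 0.5 kcal/mol allowed; at M06-2X/def2-TZVP as at ωB97M-V/def2-TZVP, the lower reaction energy belongs to the difluoromethyl member.

How often such an estimate holds was counted on some computed cases of the class; for further cases it may hold less often.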